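`O=C[c:6]1[n:5][o:3][cH:1][cH:7]1`

The bonds that change lie in a ring of five reacting atoms at the saddle point: O3, C1, C7, C6 and N5. In the reactant `O=C[c:6]1[n:5][o:3][cH:1][cH:7]1` these five atoms make up the heterocycle, and C6 carries the aldehyde group outside it. The step as a whole is `O=C[c:6]1[n:5][o:3][cH:1][cH:7]1>>[CH:1]#[CH:7].[O-]C=[C:6]=[N+:5]=[O:3]`. Two ring bonds are cut: C6-C7 breaks, and O3-C1 breaks. C1 and C7 stay joined and leave as the two-carbon fragment `C#C`. C6, N5 and O3 stay joined as well and, with the former aldehyde carbon and its oxygen, make up the second fragment `O=[N+]=C=C[O-]`, which is drawn with a positive formal charge on nitrogen and a negative one on the terminal oxygen. One molecule becomes two, and every atom of the former ring changes its bonding.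

The saddle point and the minima on both sides of it were optimised at B3LYP-D3(BJ)/def2-SVP in the gas phase; each other level enters as a single point on those structures. Two questions are open. How high is the climb to this saddle point at the level that located it? How much does that number move when the same structures are evaluated with the same functional stripped of its added term, or with a different functional and basis set?

As to convention, energies are given in electronic energy at B3LYP-D3(BJ)/def2-SVP in the gas phase, unless something else is named, and a barrier is counted from the minimum at the reactant end of the path. For the geometry's own level the calculation gives a 91.0 kcal/mol barrier in electronic energy above the minimum at the reactant end of the path at B3LYP-D3(BJ)/def2-SVP in the gas phase. The first single point yields a 91.1 kcal/mol barrier in electronic energy above the minimum at the reactant end of the path at B3LYP/def2-SVP//B3LYP-D3(BJ)/def2-SVP in the gas phase. The second single point yields a 99.6 kcal/mol barrier in electronic energy above the minimum at the reactant end of the path at ωB97M-V/def2-TZVP//B3LYP-D3(BJ)/def2-SVP in the gas phase.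

The energy of the cleavage itself is a separate matter. For the geometry's own level the calculation gives a reaction energy of 80.5 kcal/mol in electronic energy between the minima at the two ends of the path at B3LYP-D3(BJ)/def2-SVP in the gas phase. The two single points come next, in the order used above: one finds a reaction energy of 79.2 kcal/mol in electronic energy between the minima at the two ends of the path at B3LYP/def2-SVP//B3LYP-D3(BJ)/def2-SVP in the gas phase. The other finds a reaction energy of 86.7 kcal/mol in electronic energy between the minima at the two ends of the path at ωB97M-V/def2-TZVP//B3LYP-D3(BJ)/def2-SVP in the gas phase.

What remains is the displacement of the barrier against the level of the optimisation, for this saddle point alone. According to the calculation, going from B3LYP-D3(BJ)/def2-SVP to B3LYP/def2-SVP//B3LYP-D3(BJ)/def2-SVP, in electronic energy in the gas phase, moves the barrier, counted from the minimum at the reactant end of the path, by 0.2 kcal/mol, which counts as about the same. For the other functional, going from B3LYP-D3(BJ)/def2-SVP to ωB97M-V/def2-TZVP//B3LYP-D3(BJ)/def2-SVP, in electronic energy in the gas phase, raises the barrier, counted from the minimum at the reactant end of the path, by 8.6 kcal/mol.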